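`CC(=O)[N-:9]/[N+:1](C)=[N:7]/C(F)(F)F.C[C:2]#[CH:3]>>CC(=O)[N:9]1[N:1](C)[N:7](C(F)(F)F)[C:2](C)=[CH:3]1`

`CC(=O)[N-:9]/[N+:1](C)=[N:7]/C(F)(F)F.FC(F)(F)[C:2]#[CH:3]>>CC(=O)[N:9]1[N:1](C)[N:7](C(F)(F)F)[C:2](C(F)(F)F)=[CH:3]1`

The pair shown is made of two reactions of a single class: from left to right as drawn, a 1,3-dipolar cycloaddition of an azimine to an alkyne each time.

Single change: the group on C2 of the alkyne, methyl in the methyl member, trifluoromethyl in the trifluoromethyl member.

Left-hand side, for both members: two separate molecules. The azimine is the same in each. N9 carries an acetyl group and the formal negative charge, and is bonded to N1. N1 carries a methyl group and the formal positive charge, and is double-bonded to N7. N7 carries a trifluoromethyl group. The alkyne has the triple bond C2-C3, with a hydrogen on C3.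

Right-hand side: one neutral molecule with a five-membered ring, running N9, N1, N7, C2, C3 and back to N9. The new bonds are N7-C2 and N9-C3, so two bonds form, and no bond between two atoms of the drawing is gone entirely. N7-N1 drops to a single bond. C2-C3 is a double bond on this side. Both formal charges are gone.

The changed group: on the left it sits directly on C2, an atom whose bonds change. On the right it is on the same atom, now in the ring between N7 and C3. There it stands on one end of the new N7-C2 bond and next to C3, one end of the new N9-C3 bond.

The reaction energies compared are electronic ones, for the gas phase; lower means more negative or less positive, and a lower member is named only where the two differ by more than 1.0 kcal/mol; the four numbers rest on the structures optimised at B3LYP-D3(BJ)/def2-SVP; right-hand side less left-hand side, taken between the separate, relaxed molecules of the two sides: that is either member's reaction energy.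

The reaction energies at B3LYP-D3(BJ)/def2-SVP are -63.8 kcal/mol (the methyl member) and -70.8 kcal/mol (the trifluoromethyl member), so that the trifluoromethyl member lies 7.0 kcal/mol lower.

At ωB97M-V/def2-TZVP the methyl member shows a reaction energy of -62.2 kcal/mol, the trifluoromethyl member one of -68.9 kcal/mol; the trifluoromethyl member's reaction energy is the lower of the two, by 6.7 kcal/mol.

Subtracting the methyl member's reaction energy from the trifluoromethyl member's gives the energy of a formal exchange: the trifluoromethyl member's reaction forwards, the methyl member's backwards.

Between B3LYP-D3(BJ)/def2-SVP and ωB97M-V/def2-TZVP the shifts in reaction energy are +1.6 kcal/mol for the methyl member, +1.9 kcal/mol for the trifluoromethyl member: the difference goes from -7.0 kcal/mol to -6.7 kcal/mol, a change of 0.3 kcal/mol.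

From 377 reactions of this class 570 pairs were formed and counted: 1.1 kcal/mol is the median size of a difference's change, 1.6 kcal/mol that of a reaction energy's shift; in eight pairs out of ten the change is 2.0 kcal/mol or less; ranking is possible at B3LYP-D3(BJ)/def2-SVP for 447 pairs: at ωB97M-V/def2-TZVP the ranking comes out the same in 417, opposite in 1, too close to call in 29; that count includes this pair.

For a pair of the class that was not counted, carry the difference at B3LYP-D3(BJ)/def2-SVP over unchanged; eight times out of ten the difference at ωB97M-V/def2-TZVP lies within 2.0 kcal/mol of that; the ranking is kept in 417 of 447 ranked pairs; single reaction energies are shifted more, but less than twice as much: 1.6 kcal/mol against 1.1 kcal/mol in the median; the 2.0 kcal/mol reflects how the differences scatter, not how accurate either level is.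

For this pair the rule is off by 0.3 kcal/mol, a miss within the 2.0 kcal/mol that covers eight pairs in ten; and the trifluoromethyl member keeps the lower reaction energy from B3LYP-D3(BJ)/def2-SVP to ωB97M-V/def2-TZVP.

How often such an estimate holds was counted on some computed cases of the class; for further cases it may hold less often.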